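`F[C:2]([CH:1]=[CH2:3])=[CH2:5].O=C/[CH:7]=[CH:4]/c1ccco1`

Let us start with the bonds. C3-C7 forms and C5-C4 forms; these are the two new bonds. Inside the diene, C3-C1 drops to a single bond and C2-C5 drops to a single bond, while C1-C2 rises to a double bond. In the other molecule, C7-C4 drops to a single bond.

We write the diene as `F[C:2]([CH:1]=[CH2:3])=[CH2:5]`, with fluorine on C2, and its partner as `O=C/[CH:7]=[CH:4]/c1ccco1`, where C7 carries the aldehyde group and C4 carries the furyl ring. The product is `O=C[C@@H:7]1[CH2:3][CH:1]=[C:2](F)[CH2:5][C@H:4]1c1ccco1`: a cyclohexene, fluorine still on C2, the aldehyde group and the furyl ring on neighbouring ring carbons.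

At the saddle point the reacting atoms form a ring of six atoms; the diene is s-cis there and the approach is exo. The saddle point and the minima on both sides were optimised at B3LYP-D3(BJ)/def2-SVP, and every other level we bring in is a single point on those structures.

Now we ask our questions. How high is the barrier at the level of the geometries? What do the other levels make of it? Which way does each shift go, and by how much?

We fix the convention before any energy goes on the board: barriers are counted from the separated molecules; unless something else is named they are given in electronic energy, in the gas phase, at B3LYP-D3(BJ)/def2-SVP. For the climb, the calculation finds a barrier in electronic energy above the separated molecules at B3LYP-D3(BJ)/def2-SVP in the gas phase that comes to 13.7 kcal/mol. On the product side we have a reaction energy in electronic energy between the separate, relaxed molecules of the two sides at B3LYP-D3(BJ)/def2-SVP in the gas phase that comes to -36.3 kcal/mol.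

Now we turn to the second level on our board. This leaves us with a barrier in electronic energy above the separated molecules at B3LYP/def2-SVP//B3LYP-D3(BJ)/def2-SVP in the gas phase that comes to 25.0 kcal/mol. Here at B3LYP-D3(BJ)/def2-SVP, in electronic energy, the D3(BJ) dispersion term lowers the barrier, counted from the separated molecules, by 11.4 kcal/mol. The product side then shows a reaction energy in electronic energy between the separate, relaxed molecules of the two sides at B3LYP/def2-SVP//B3LYP-D3(BJ)/def2-SVP in the gas phase that comes to -27.2 kcal/mol.

Then comes the third level. Its single points yield a barrier in electronic energy above the separated molecules at ωB97M-V/def2-TZVP//B3LYP-D3(BJ)/def2-SVP in the gas phase that comes to 19.6 kcal/mol, and beside it stands a reaction energy in electronic energy between the separate, relaxed molecules of the two sides at ωB97M-V/def2-TZVP//B3LYP-D3(BJ)/def2-SVP in the gas phase that comes to -40.5 kcal/mol. As for the shift, set against B3LYP-D3(BJ)/def2-SVP, ωB97M-V/def2-TZVP//B3LYP-D3(BJ)/def2-SVP raises the barrier, counted from the separated molecules, by 5.9 kcal/mol, both in electronic energy in the gas phase.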